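The bonds to be made and broken are named by the atom labels of the reaction as drawn: `CC(=O)O[C:7]1=[CH:3][CH2:1]O[CH2:8]1>>CC(=O)O[c:7]1[cH:3][cH:1]o[cH:8]1.[H][H]`.

As drawn, from left to right, this step is a loss of dihydrogen from a five-membered ring (a 1,4-elimination across the ring).

The reactant, `CC(=O)O[C:7]1=[CH:3][CH2:1]O[CH2:8]1`, is a dihydrofuran carrying an acetoxy group: a five-membered ring of four carbon atoms and one oxygen atom. Going round the ring from the oxygen atom, the carbons are C1, C3, C7 and C8, and C8 is bonded back to the oxygen. C1 and C8 are the two ring carbons bonded to the ring oxygen. Each is a methylene carbon with two hydrogen atoms, and one hydrogen on each carbon is named after that carbon: H1 on C1 and H8 on C8. C3 bears one hydrogen atom, and C7 bears the acetoxy group through its ester oxygen. The ring has one carbon-carbon double bond, C3-C7, while C1-C3 and C7-C8 are single bonds as drawn.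

Two bonds break, C1-H1 and C8-H8. One bond forms, H1-H8, and it joins the two named hydrogen atoms into dihydrogen, `[H][H]`. Within the ring, C3-C7 drops to a single bond. C1-C3 rises to a double bond, and C7-C8 rises to a double bond. No bond of the acetoxy group is among those that change, and neither is a bond to the ring oxygen.

What is new in `CC(=O)O[c:7]1[cH:3][cH:1]o[cH:8]1` is the furan ring, with C1 and C8 each bearing one hydrogen atom and the acetoxy group in place on C7.

In this class one molecule passes through the saddle point; level, geometries and harmonic frequencies: B3LYP-D3(BJ)/def2-SVP, gas phase; both barriers count from the reactant at its lowest located minimum. Zero-point energy is what a molecule's vibrations keep at absolute zero; a barrier takes in its change from starting point to saddle point. 52.8 kcal/mol in electronic energy, 48.2 kcal/mol with zero-point energy: a correction of -4.6 kcal/mol. Over 159 counted reactions of the class: a median of -4.6 kcal/mol, -5.1 kcal/mol to -4.5 kcal/mol for four in five. Taking 4.6 kcal/mol off the electronic barrier of each of these reactions gave the one with zero-point energy to within 0.5 kcal/mol in at least four cases in five: the margin to keep. Here: 52.8 kcal/mol less 4.6 kcal/mol leaves 48.2 kcal/mol, against 48.2 kcal/mol computed: 0.0 kcal/mol apart, inside the margin.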